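`C[C:1]1=[C:3](Cl)[CH2:8][O:5][S@:4](=O)[CH2:6]1`

What happens to the barrier for losing sulfur dioxide from this six-membered ring when the chlorine on C3 is swapped for a methoxycarbonyl group?

Start with what is drawn for the chloro member: `C[C:1]1=[C:3](Cl)[CH2:8][O:5][S@:4](=O)[CH2:6]1>>C[C:1]([C:3](Cl)=[CH2:8])=[CH2:6].O=[S:4]=[O:5]`. The ring has six atoms: C1, C3, C8, O5, S4 and C6. C1 carries a methyl group, and the ring double bond joins it to C3, which carries the chlorine. C8, the methylene next to C3, is bonded to O5, and C6, the methylene next to C1, is bonded to S4. The two bonds that break are C6-S4 and C8-O5, and sulfur dioxide leaves with S4 and O5. C1-C3 drops to a single bond, while C6-C1, C3-C8 and S4-O5 each rise to a double bond. The methoxycarbonyl member, `COC(=O)[C:3]1=[C:1](C)[CH2:6][S@@:4](=O)[O:5][CH2:8]1>>COC(=O)[C:3]([C:1](C)=[CH2:6])=[CH2:8].O=[S:4]=[O:5]`, has the same ring and the same methyl group, with the ester group on C3 in place of the chlorine. So the varied group sits on neither end of a breaking bond: it stands on C3, next to C8.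

From the structures one would expect conjugation to build between the two emerging double bonds, C1-C6 and C3-C8. The forecaster reasoned that a group on C3 able to extend that conjugation would lower the energy of the forming diene and of the transition state. It thought that the ester group would do this as a strong pi acceptor. It argued that chlorine would conjugate only weakly through its lone pairs. It reasoned too that the ester group would draw electron density from C3 and would ease the departure of O5 from C8. The forecaster concluded that the ester member would have the lower barrier, and it guessed a size for the gap.

What follows is electronic energy at ωB97M-V/def2-TZVP on geometries from B3LYP-D3(BJ)/def2-SVP in the gas phase, with each barrier counted from the reactant at its lowest located minimum, wherever nothing else is named. On the direction of the effect, the blind forecast that the methoxycarbonyl member would have the lower barrier holds: the barrier in electronic energy above the reactant at its lowest located minimum at ωB97M-V/def2-TZVP//B3LYP-D3(BJ)/def2-SVP in the gas phase for the methoxycarbonyl member, 20.9 kcal/mol, is lower than that for the chloro member, 25.6 kcal/mol. The blind forecast of 1.5 kcal/mol for the gap by which the methoxycarbonyl member would lie below the other, both barriers taken in electronic energy above the reactant at its lowest located minimum at ωB97M-V/def2-TZVP//B3LYP-D3(BJ)/def2-SVP in the gas phase, came out 3.2 kcal/mol too small. Stated from the chloro side, the barrier in electronic energy above the reactant at its lowest located minimum at ωB97M-V/def2-TZVP//B3LYP-D3(BJ)/def2-SVP in the gas phase of the chloro member lies 4.7 kcal/mol above that of the methoxycarbonyl member.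

Now look inside each transition state, where the reacting atoms form a ring of six atoms, endo in both members. One word on terms: by bond order is meant the Wiberg bond order in the IAO basis, by charge the IAO charge, at B3LYP-D3(BJ)/def2-SVP. C8-O5 breaks at C8, the ring atom next to C3, and the charge there comes next. The chloro member has -0.13 e on C8 at the transition state of the chloro member, and the methoxycarbonyl member has -0.11 e on C8 at the transition state of the methoxycarbonyl member.

Comparing the two breaking bonds within the methoxycarbonyl member, C6-S4 and C8-O5 are about equally far along at the transition state of the methoxycarbonyl member. How evenly do the two bonds change across the pair? The chloro member has a synchronicity of 0.94 at the transition state of the chloro member, and the methoxycarbonyl member has a synchronicity of 0.99 at the transition state of the methoxycarbonyl member. What else can be set side by side at this point of the path? The two members are about the same in the mean share of their change in bond order that the two breaking bonds have made, the charge on C6, the charge on O5 and the charge on S4, all at the transition state. As for the place of the saddle point on the path, the transition state is central in both members.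

As for where the step ends, the reaction energy in electronic energy between the separate, relaxed molecules of the two sides at ωB97M-V/def2-TZVP//B3LYP-D3(BJ)/def2-SVP in the gas phase for the methoxycarbonyl member, 9.9 kcal/mol, and that for the chloro member, 9.9 kcal/mol, are about the same. For a second look at the barriers, the barrier in electronic energy above the reactant at its lowest located minimum at B3LYP-D3(BJ)/def2-SVP in the gas phase for the chloro member, 21.7 kcal/mol, is higher than that for the methoxycarbonyl member, 17.4 kcal/mol.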